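Each end of the chain in `C/[CH:3]=[N:7]\[CH:4]=[CH:2]/C>>C[CH:3]1[N:7]=[CH:4][CH:2]1C` is a carbon with one methyl group and one hydrogen, C3 on one side and C2 on the other; next to these end carbons stand N7, which carries no hydrogen, and C4, which carries one hydrogen. The class of this step gathers steps that start from one molecule, drawn from a public data set and recomputed alike, in each of which, as here, a carbon-carbon bond forms, a carbon-nitrogen single bond becomes a double bond, a carbon-carbon double bond becomes a single bond and a carbon-nitrogen double bond becomes a single bond. The class takes in which changing bonds share an atom and leaves out all else in a structure; in size the members go up to 10 non-hydrogen atoms. The reactant `C/[CH:2]=[CH:4]\[N:7]=[CH:3]/C` is an open-chain molecule whose backbone runs from C3 through N7 and C4 to C2, with a double bond at each end of that backbone and a single bond between N7 and C4 at its centre. The nitrogen stands inside the chain, bonded to two carbons, and the end carbons C3 and C2 share no bond in the reactant. In this step C3-C2 forms, joining the two ends of the backbone. C4-C2 drops to a single bond, C4-N7 rises to a double bond, and C3-N7 drops to a single bond. The product `C[CH:2]1[CH:4]=[N:7][CH:3]1C` is an isomer of the reactant and holds a new ring of four atoms, made up of C3, N7, C4 and C2. In that ring C3 and C2 each now bear four single bonds, and the methyl-bearing carbons stand side by side. The geometries come from B3LYP-D3(BJ)/def2-SVP; the barriers, electronic energies in the gas phase, count from the minimum at the reactant end of the path. The barrier of this step: 52.0 kcal/mol at M06-2X/def2-TZVP; 49.9 kcal/mol at ωB97M-V/def2-TZVP; the move, -2.1 kcal/mol. The 289 steps of its class computed alike show -2.1 kcal/mol in the median for that change, eight of ten between -2.8 kcal/mol and -1.5 kcal/mol: this step lies inside that span. What carries over to a next step computed alike is the barrier at M06-2X/def2-TZVP plus the class's median, with an allowance of 0.7 kcal/mol, as an estimate of the barrier at ωB97M-V/def2-TZVP: in the class itself that held for eight of ten or more of the steps. This step's own barriers, 52.0 kcal/mol at M06-2X/def2-TZVP and 49.9 kcal/mol at ωB97M-V/def2-TZVP, differ by 2.1 kcal/mol; adding the median gives 49.9 kcal/mol and leaves 0.0 kcal/mol: within the allowance. This step belongs to the 289 steps counted.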